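Let us start with what stands on the board. The azide `[N-:4]=[N+:3]=[N:8]c1ccc(F)cc1` carries its chain of three nitrogens on a benzene ring that has a fluorine at the opposite position. N8 is the nitrogen bonded to that ring, N3 is the middle one with the formal positive charge, and N4 is the end one with the formal negative charge. The partner `C[C:1]1=[CH:5]C1` is a three-membered carbon ring with one double bond, C5-C1. C1 bears the methyl group and C5 bears a hydrogen.

In the product `C[C@@:1]12C[C@@H:5]1[N:8](c1ccc(F)cc1)[N:3]=[N:4]2` the aryl nitrogen is joined to the carbon with the hydrogen, and the end nitrogen to the carbon with the methyl group. N8-C5 forms and N4-C1 forms. C5-C1 drops to a single bond, and so does N8-N3. At the saddle point the reacting atoms make a ring of five atoms. We have the saddle point and the minima on both sides optimised at B3LYP-D3(BJ)/def2-SVP, and every other level is a single point on those structures.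

How high is the barrier, and how much does the number depend on the level we name beside it? One convention before any energy: what follows is electronic energy at B3LYP-D3(BJ)/def2-SVP in the gas phase wherever nothing else is named, with each barrier counted from the separated molecules.

We begin with the dispersion term: at B3LYP-D3(BJ)/def2-SVP, in electronic energy, the D3(BJ) dispersion term lowers the barrier, counted from the separated molecules, by 6.8 kcal/mol. Next we keep the name and change the basis set: going from B3LYP-D3(BJ)/def2-SVP to B3LYP-D3(BJ)/def2-TZVP//B3LYP-D3(BJ)/def2-SVP, in electronic energy in the gas phase, raises the barrier, counted from the separated molecules, by 3.0 kcal/mol. Then we go through the remaining levels one by one. For the next of them, going from B3LYP-D3(BJ)/def2-SVP to PBE0-D3(BJ)/def2-TZVP//B3LYP-D3(BJ)/def2-SVP, in electronic energy in the gas phase, raises the barrier, counted from the separated molecules, by 2.9 kcal/mol. After that, going from B3LYP-D3(BJ)/def2-SVP to ωB97M-V/def2-TZVP//B3LYP-D3(BJ)/def2-SVP, in electronic energy in the gas phase, raises the barrier, counted from the separated molecules, by 5.3 kcal/mol. And for the remaining one, going from B3LYP-D3(BJ)/def2-SVP to ωB97X-D/def2-TZVP//B3LYP-D3(BJ)/def2-SVP, in electronic energy in the gas phase, raises the barrier, counted from the separated molecules, by 7.4 kcal/mol.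

Now we write the barriers themselves under each other on the board: the barrier in electronic energy above the separated molecules in the gas phase, always with the saddle point and the minima on both sides as optimised at B3LYP-D3(BJ)/def2-SVP, comes to 9.9 kcal/mol at B3LYP-D3(BJ)/def2-SVP, 16.6 kcal/mol at B3LYP/def2-SVP, 12.9 kcal/mol at B3LYP-D3(BJ)/def2-TZVP, 12.7 kcal/mol at PBE0-D3(BJ)/def2-TZVP, 15.1 kcal/mol at ωB97M-V/def2-TZVP and 17.3 kcal/mol at ωB97X-D/def2-TZVP.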